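`C[C:4]1=[CH:7][CH2:2][N:9]=[N:3][C@H:8]1C>>C/[C:4]([CH:7]=[CH2:2])=[CH:8]/C.[N:9]#[N:3]`

`CC(C)[C:4]1=[CH:7][CH2:2][N:9]=[N:3][C@H:8]1C>>CC(C)/[C:4]([CH:7]=[CH2:2])=[CH:8]/C.[N:9]#[N:3]`

The pair shown is made of two reactions of a single class: from left to right as drawn, a retro-Diels-Alder loss of dinitrogen from a 3,6-dihydropyridazine to a diene each time.

Both the methyl member and the isopropyl member have one molecule on the left-hand side: a six-membered ring with two neighbouring nitrogen atoms joined by a double bond, one carbon-carbon double bond, and a methyl group on a ring carbon bound to nitrogen. On the right-hand side of each stand two separate molecules, an open-chain diene and dinitrogen. Around the ring, C4 is double-bonded to C7, C7 is joined to C2, C2 to N9, N9 to N3, N3 to C8, and C8, the carbon with the methyl group, to C4. In both reactions C2-N9 and C8-N3 break. C2-C7 and C4-C8 each rise to a double bond, N3-N9 rises to a triple bond, and C7-C4 drops to a single bond. The one group changed is that on C4: a methyl group in the methyl member, an isopropyl group in the isopropyl member. On the left-hand side it sits on a carbon of the ring double bond, next to C8, where C8-N3 breaks, and two bonds from C2, where C2-N9 breaks. On the right-hand side it sits on the same atom, an inner carbon of the diene between C7 and C8.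

Two reaction energies within 1.0 kcal/mol of each other are too close to call; otherwise the more negative one is named as the lower; a reaction energy is, for both members, the difference between the separate, relaxed molecules of the two sides, left-hand side subtracted from right-hand side; the same structures, those optimised in the gas phase, are used in both media; the reaction energies compared are electronic ones, from the single level B3LYP-D3(BJ)/def2-SVP. In the gas phase, -30.9 kcal/mol is computed as the reaction energy of the methyl member, -29.4 kcal/mol as that of the isopropyl member: a difference of 1.5 kcal/mol, and the methyl member lies lower. In a conductor-like polarizable continuum model of toluene the methyl member shows a reaction energy of -28.9 kcal/mol, the isopropyl member one of -27.4 kcal/mol; the difference comes to 1.5 kcal/mol, and the lower value belongs to the methyl member. On paper, the isopropyl member's reaction forwards and the methyl member's backwards add up to an exchange, whose energy is the isopropyl member's reaction energy less the methyl member's. Putting the conductor-like model of toluene in place of the gas phase shifts the methyl member's reaction energy by +2.0 kcal/mol and the isopropyl member's by +2.0 kcal/mol: the difference stays at +1.5 kcal/mol, the same to the tenth. In this class, where 315 pairs of 253 reactions are counted, 0.2 kcal/mol is the median size of a difference's change, 1.7 kcal/mol that of a reaction energy's shift; in eight pairs out of ten the change is 0.4 kcal/mol or less; a lower member is named in the gas phase in 240 pairs; in the conductor-like model of toluene that member stays lower in 233, gives way in none, and the call is too close in 7; this pair is part of that count. For one more pair from the class, the difference in the gas phase is kept as the estimate in the conductor-like model of toluene, with 0.4 kcal/mol either way covering eight cases out of ten; the lower member stays the lower in 233 of 240 pairs that can be ranked; the 0.2 kcal/mol of a difference compares with 1.7 kcal/mol for a reaction energy on its own: at least double; the counts compare one setting with the other and give no verdict on the continuum model. The rule holds exactly here: the difference is the same to the tenth at both settings; in the gas phase as in the conductor-like model of toluene, the lower reaction energy belongs to the methyl member.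

How often such an estimate holds was counted on some computed cases of the class; for further cases it may hold less often.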